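`Br[C:6]#[N+:8][O-:9].COC(=O)[C:7](OC(C)=O)=[CH2:1]`

Two bonds have to be made in this case, C6-C1 and O9-C7, and none has to be broken outright. The partners are `Br[C:6]#[N+:8][O-:9]`, in which the bromine-bearing carbon C6 is tied through N8 to the terminal oxygen O9, and `COC(=O)[C:7](OC(C)=O)=[CH2:1]`, whose double bond joins the methylene end C1 to C7. C7 carries both the methyl ester group and the acetoxy group. The product `COC(=O)[C@@:7]1(OC(C)=O)[O:9][N:8]=[C:6](Br)[CH2:1]1` is a ring of five atoms as drawn. In it C1-C7 drops to a single bond, and C6-N8 drops to a double bond. The whole change is `Br[C:6]#[N+:8][O-:9].COC(=O)[C:7](OC(C)=O)=[CH2:1]>>COC(=O)[C@@:7]1(OC(C)=O)[O:9][N:8]=[C:6](Br)[CH2:1]1`.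

The drawn structures leave three matters open. Where on the path does the energy reach its top? How high is that top? Do the carbon-carbon and the carbon-oxygen bond form side by side, or one after the other?

Two conventions are needed to follow the path. Throughout, bond orders are Wiberg bond orders in the IAO basis. For the energies, the level is B3LYP-D3(BJ)/def2-SVP in the gas phase and the energies are given in electronic energy, unless something else is named; a barrier is counted from the complex of the two partners.

The reacting atoms form a ring of five atoms at the transition state, with the carbonyl group of the methyl ester s-cis to the C1-C7 double bond, and the transition state comes at 24% of the stretch of the path in which the bonds change. What matters close to that place is how the two open ends of the ring stand, C6 against C1 and O9 against C7. The computed path shows that at 25% of the stretch of the path in which the bonds change the electronic energy at B3LYP-D3(BJ)/def2-SVP in the gas phase is 11.1 kcal/mol above the complex of the two partners, with C6-C1 at 2.20 Å (bond order 0.29), O9-C7 at 2.48 Å (0.14).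

The height of the climb is the next matter. On the path's own surface the calculation gives an 11.1 kcal/mol barrier in electronic energy above the complex of the two partners at B3LYP-D3(BJ)/def2-SVP in the gas phase. A single-point evaluation on the same geometries yields a 14.5 kcal/mol barrier in electronic energy above the complex of the two partners at ωB97M-V/def2-TZVP//B3LYP-D3(BJ)/def2-SVP in the gas phase.

Beyond the top, the question of sequence can be put to each new bond separately, by asking where its bond order has covered the midpoint of its own change. For the carbon-carbon bond, C6-C1 is half changed at 37% of the stretch of the path in which the bonds change. For the carbon-oxygen bond, O9-C7 is half changed at 62% of that stretch. As for the sequence itself, along the path O9-C7 lags behind C6-C1.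

What remains to inspect is the product end, where both contacts of the ring can be read once again beside the energy. In the calculation, at 98% of the stretch of the path in which the bonds change the electronic energy at B3LYP-D3(BJ)/def2-SVP in the gas phase is 35.5 kcal/mol below the complex of the two partners, with C6-C1 at 1.52 Å (bond order 0.99), O9-C7 at 1.58 Å (0.82).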